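`FC(F)(F)[C:7]1=[C:2](Oc2ccccc2)[C:10](=[O:3])[C:9](=[O:6])[O:4]1`

Two bonds have to break here, O4-C9 and C9-C10, and none has to form: `FC(F)(F)[C:7]1=[C:2](Oc2ccccc2)[C:10](=[O:3])[C:9](=[O:6])[O:4]1>>[O+:6]#[C-:9].FC(F)(F)[C:7](=[O:4])[C:2](Oc1ccccc1)=[C:10]=[O:3]`. The step drawn here, read from left to right, is a loss of carbon monoxide from a furan-2,3-dione to an alpha-oxoketene. On the left is a five-membered ring made of O4, C7, C2, C10 and C9, and a synthetic chemist sees two neighbouring carbonyl groups in it. C10 carries O3 as a ketone. C9 carries O6 and is also joined to the ring oxygen O4, as the carbonyl carbon of a cyclic ester. C7 and C2 share the ring's double bond. C7 is joined to O4 and carries the trifluoromethyl group, and C2 carries the phenoxy group through its oxygen. Cutting O4-C9 and C9-C10 takes C9 out of the ring with its oxygen O6. That pair is the carbon monoxide on the right, where C9-O6 rises to a triple bond. The other product is an open chain. In it, O4-C7 rises to a double bond, and C7 becomes a ketone carbon bearing the trifluoromethyl group. C2-C7 drops to a single bond. C10-C2 rises to a double bond, and C10 then carries double bonds to both C2 and O3, the ketene end of the chain. Each barrier stands above the reactant at its lowest located minimum; all barriers rest on electronic energies from B3LYP-D3(BJ)/def2-SVP; every structure stays as optimised in the gas phase; a solvent model changes the energy alone. This step's barrier stands at 27.6 kcal/mol in the gas phase and at 29.2 kcal/mol in a conductor-like polarizable continuum model of acetonitrile: a change of +1.6 kcal/mol. Looking at all 368 counted steps of this class, the shift of the barrier has +3.1 kcal/mol as its median and +1.8 kcal/mol to +3.7 kcal/mol as the span of eight in ten; this step, itself counted, lies below that span. Should a further step of the class come up, to get the barrier in the conductor-like model of acetonitrile, add 3.1 kcal/mol to the one in the gas phase; the margin on that is 1.3 kcal/mol, the span's greatest distance from the median; the margin is as wide as the shift scatters in the class and says nothing of a model's accuracy. This step's barrier by the rule is 27.6 kcal/mol plus 3.1 kcal/mol, which is 30.7 kcal/mol, and the calculation in the conductor-like model of acetonitrile has 29.2 kcal/mol, so that 1.5 kcal/mol lies between the two, outside the margin; with nothing added the gap would be 1.6 kcal/mol.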